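Problem. Take the step `C/[N:3]=[C:1](\O)[NH:8][CH:5]=O>>[H]/[N:8]=[C:1](\O)[N:3](C)[CH:5]=O`, in which a formyl group changes from one nitrogen to the other within one molecule. How high is the barrier, and what is the reaction energy?

The energies are electronic energies at B3LYP-D3/TZVP in the gas phase, each side as the set optimised it: the energies and the saddle point come from the RGD1 data set, which assigned the saddle point to this reaction with a trained classifier and reports no path followed from it at a DFT level. Ours are the bond orders (Wiberg, IAO basis) and the IAO charges, at B3LYP-D3(BJ)/def2-SVP on the set's geometries.

Solution. What has to be known about the bonds? In the reactant the formyl carbon C5 is bonded to N8, and N3 carries the methyl group. In the product C5 sits on N3, and N8 bears only its hydrogen. So C5-N3 forms and N8-C5 breaks. The double bond drawn at C1-N3 drops to a single bond, and N8-C1 rises to a double bond.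

What kind of transition state does that require? The reacting atoms N3, C1, N8 and C5 close a ring of four atoms.

How long are the two partial bonds there? The forecaster pictured C5 shared between both nitrogens, with the two contacts expected to be stretched and close to equal. It reasoned that the forming bond should be slightly the longer one, since the methylated nitrogen was thought to be the better nucleophile. The calculation gives C5-N3 at 1.74 Å and N8-C5 at 1.76 Å at the transition state. On the forming bond: the forecast of 1.97 Å for C5-N3 was 0.23 Å too long. On the breaking bond: the forecast of 1.92 Å for N8-C5 was 0.16 Å too long.

How far has each bond changed at the saddle point? In bond order, C5-N3 has made 50% of its change in bond order, and N8-C5 has made 52% of its change in bond order. What of the two bonds at C1? The calculation gives a bond order of 1.41 for N8-C1 and a bond order of 1.37 for C1-N3.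

How high is the barrier? The forecaster reasoned that the small ring should be costly, and that the conjugation of the formyl-bearing nitrogen would have to be given up. The calculation gives a barrier of 44.8 kcal/mol above the reactant. On the barrier: the blind forecast of 31.0 kcal/mol for the barrier was 13.8 kcal/mol too low.

What separates the two sides? The calculation gives a reaction energy that comes to 1.4 kcal/mol. For the way back it gives a 43.3 kcal/mol reverse barrier above the product.

Answer: a barrier of 44.8 kcal/mol above the reactant at B3LYP-D3/TZVP; a reaction energy of 1.4 kcal/mol at B3LYP-D3/TZVP.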